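How high is the barrier for this ring to give up carbon dioxide, and how far does that number differ from one level of theory to another?

Good question, and the place to begin is the drawing itself: `CC[C:7]1=[CH:9][CH2:1][C:8](=O)[O:5][C@@H:2]1C>>CC/[C:7]([CH:9]=[CH2:1])=[CH:2]/C.O=[C:8]=[O:5]`. Walk around the ring on the left side. C2 carries a methyl group and one hydrogen, and it is bonded to the ring oxygen O5. C7 carries an ethyl group; it is bonded to C2 on one side and, by a double bond, to C9 on the other. C9 bears one hydrogen. C1 is a methylene group between C9 and the carbonyl carbon C8, and C8 is bonded to O5, which completes a six-membered ring.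

As drawn, from left to right, this step is a retro-hetero-Diels-Alder loss of carbon dioxide from a 3,6-dihydro-2-pyranone to a diene.

Now compare the two sides atom by atom. Two bonds break, C1-C8 and C2-O5. C1-C9 rises to a double bond, and so does C7-C2. C9-C7 drops to a single bond. O5-C8 rises to a double bond, which gives carbon dioxide, and the remaining chain of C1, C9, C7 and C2 is the diene `C=C/C(=C\C)CC`.

The saddle point and the minima on both sides were optimised at B3LYP-D3(BJ)/def2-SVP, and every other level here is a single point on those geometries. So let us ask: how high does that saddle point stand above the reactant? How do the two sides of the step compare in energy? How far does each number differ from level to level?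

Energies are given in electronic energy at B3LYP-D3(BJ)/def2-SVP in the gas phase, unless something else is named, and a barrier is counted from the reactant at its lowest located minimum. For the climb to the saddle point, the calculation gives a 43.9 kcal/mol barrier in electronic energy above the reactant at its lowest located minimum at B3LYP-D3(BJ)/def2-SVP in the gas phase. The step as a whole shows a 5.4 kcal/mol reaction energy in electronic energy between the separate, relaxed molecules of the two sides at B3LYP-D3(BJ)/def2-SVP in the gas phase.

The opening single point keeps the functional of the optimisation and changes the basis set. The saddle point now comes with a 41.1 kcal/mol barrier in electronic energy above the reactant at its lowest located minimum at B3LYP-D3(BJ)/def2-TZVP//B3LYP-D3(BJ)/def2-SVP in the gas phase. For the whole step there is a -0.8 kcal/mol reaction energy in electronic energy between the separate, relaxed molecules of the two sides at B3LYP-D3(BJ)/def2-TZVP//B3LYP-D3(BJ)/def2-SVP in the gas phase. In electronic energy in the gas phase, the change from B3LYP-D3(BJ)/def2-SVP to B3LYP-D3(BJ)/def2-TZVP//B3LYP-D3(BJ)/def2-SVP lowers the barrier, counted from the reactant at its lowest located minimum, by 2.8 kcal/mol.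

Keep that basis set and change the functional. Here the saddle point comes with a 47.4 kcal/mol barrier in electronic energy above the reactant at its lowest located minimum at PBE0-D3(BJ)/def2-TZVP//B3LYP-D3(BJ)/def2-SVP in the gas phase. The step as a whole shows a 7.6 kcal/mol reaction energy in electronic energy between the separate, relaxed molecules of the two sides at PBE0-D3(BJ)/def2-TZVP//B3LYP-D3(BJ)/def2-SVP in the gas phase. In electronic energy in the gas phase, the change from B3LYP-D3(BJ)/def2-SVP to PBE0-D3(BJ)/def2-TZVP//B3LYP-D3(BJ)/def2-SVP raises the barrier, counted from the reactant at its lowest located minimum, by 3.5 kcal/mol.

The same basis set serves again with one further functional. This single point yields a 50.7 kcal/mol barrier in electronic energy above the reactant at its lowest located minimum at ωB97M-V/def2-TZVP//B3LYP-D3(BJ)/def2-SVP in the gas phase. Beside it stands a 5.9 kcal/mol reaction energy in electronic energy between the separate, relaxed molecules of the two sides at ωB97M-V/def2-TZVP//B3LYP-D3(BJ)/def2-SVP in the gas phase. In electronic energy in the gas phase, the change from B3LYP-D3(BJ)/def2-SVP to ωB97M-V/def2-TZVP//B3LYP-D3(BJ)/def2-SVP raises the barrier, counted from the reactant at its lowest located minimum, by 6.8 kcal/mol.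

Another functional and another basis set arrive next. For the saddle point we now have a 50.6 kcal/mol barrier in electronic energy above the reactant at its lowest located minimum at M06-2X/6-311+G(d,p)//B3LYP-D3(BJ)/def2-SVP in the gas phase. For the whole step there is a 6.1 kcal/mol reaction energy in electronic energy between the separate, relaxed molecules of the two sides at M06-2X/6-311+G(d,p)//B3LYP-D3(BJ)/def2-SVP in the gas phase. In electronic energy in the gas phase, the change from B3LYP-D3(BJ)/def2-SVP to M06-2X/6-311+G(d,p)//B3LYP-D3(BJ)/def2-SVP raises the barrier, counted from the reactant at its lowest located minimum, by 6.7 kcal/mol.

The closing single point returns to the basis set of the optimisation with another functional. It yields a 51.9 kcal/mol barrier in electronic energy above the reactant at its lowest located minimum at ωB97X-D/def2-SVP//B3LYP-D3(BJ)/def2-SVP in the gas phase. Beside it stands a 9.5 kcal/mol reaction energy in electronic energy between the separate, relaxed molecules of the two sides at ωB97X-D/def2-SVP//B3LYP-D3(BJ)/def2-SVP in the gas phase. In electronic energy in the gas phase, the change from B3LYP-D3(BJ)/def2-SVP to ωB97X-D/def2-SVP//B3LYP-D3(BJ)/def2-SVP raises the barrier, counted from the reactant at its lowest located minimum, by 8.0 kcal/mol.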